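The 3-furyl member: `C[C:7](=[O:1])[N:8](C)[Si:4](C)(C)c1ccoc1>>C/[C:7]([O:1][Si:4](C)(C)c1ccoc1)=[N:8]\C`. The cyanomethyl member: `C[C:7](=[O:1])[N:8](C)[Si:4](C)(C)CC#N>>C/[C:7]([O:1][Si:4](C)(C)CC#N)=[N:8]\C`.

The two reactions drawn here belong to one class: read from left to right, each is a 1,3-shift of a silyl group from nitrogen to oxygen.

What stays the same in both reactions is the core of the molecule. Each starts as an amide: the acetyl group, with carbonyl carbon C7 and its oxygen O1, sits on nitrogen N8, and N8 also carries a methyl group and a silyl group. The silicon of that silyl group, Si4, holds two methyl groups as well. In both reactions Si4-O1 forms and Si4-N8 breaks, while N8-C7 rises to a double bond and C7-O1 drops to a single bond. The one group changed is the fourth substituent on Si4. In the 3-furyl member it is a furan ring, five atoms with one oxygen, bound to Si4 through a ring carbon that has no bond to the ring oxygen. In the cyanomethyl member it is a methylene carbon bound to Si4 and bearing a cyano group. Either way this group sits directly on Si4, the atom that gains a bond and loses a bond, and none of its own bonds form or break. Each product has the whole silyl group, this substituent included, on O1; C7 keeps its methyl group and has its double bond to N8, and N8 keeps its methyl group.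

The zero of both barriers is the reactant at its lowest located minimum; electronic energy and the level B3LYP-D3(BJ)/def2-SVP hold for every barrier here; no lower barrier is named where the two lie within 1.0 kcal/mol; the energies in both media rest on the geometries optimised in the gas phase. In the gas phase the barrier is 18.3 kcal/mol for the 3-furyl member and 15.6 kcal/mol for the cyanomethyl member, a gap of 2.7 kcal/mol with the cyanomethyl member as the lower. In a conductor-like polarizable continuum model of toluene the calculation gives 18.2 kcal/mol for the 3-furyl member and 16.3 kcal/mol for the cyanomethyl member; between the two lies a gap of 1.9 kcal/mol, the cyanomethyl member being the lower. With the change of medium the 3-furyl member's barrier moves by -0.1 kcal/mol and the cyanomethyl member's by +0.7 kcal/mol; the gap between the two, counted as the cyanomethyl member's barrier less the 3-furyl member's, changes from -2.7 kcal/mol to -1.9 kcal/mol, by 0.8 kcal/mol. With 244 pairs of 171 reactions of this class counted, the median size of a barrier's move is 0.4 kcal/mol, that of a gap's move 0.1 kcal/mol; 0.3 kcal/mol or less holds for eight of ten gaps; among the 162 pairs with a called gap in the gas phase the order is the same in the conductor-like model of toluene for 155, the other way round for none and too close to call for 7; this pair is one of those counted. Should a further pair of this class come up, carry the gap over from the gas phase to the conductor-like model of toluene unchanged and allow 0.3 kcal/mol, which covers eight cases of ten; a barrier by itself moves by 0.4 kcal/mol in the median, at least twice as far as a gap (0.1 kcal/mol); these numbers leave aside how near the continuum model comes to the truth. This pair's own move of the gap, 0.8 kcal/mol, lies beyond the 0.3 kcal/mol of eight in ten; the cyanomethyl member has the lower barrier in the gas phase and in the conductor-like model of toluene alike: the order holds.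

How often such an estimate holds was counted on some computed cases of the class; for further cases it may hold less often.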